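`C=[N:9][CH:6](O)[N:3]=[C:5]=O`

N9-C5 has to form and C6-N9 has to break, and the step as drawn shows where they lie: `C=[N:9][CH:6](O)[N:3]=[C:5]=O>>C=[N:9][C:5](=O)/[N:3]=[CH:6]/O`. A carbon-nitrogen bond forms, a carbon-nitrogen bond breaks, a carbon-nitrogen single bond becomes a double bond and a carbon-nitrogen double bond becomes a single bond: this step and the other members of its class, steps that start from one molecule, taken from a public data set and computed anew, share this pattern of bonds. For the class it counts which bonds change and which of them share an atom, nothing else in the molecule; no member has more than 10 non-hydrogen atoms. The starting material is a neutral open chain, and the product is an isomer of it. In the starting material, C6 carries four groups: a hydrogen, a hydroxy group, the nitrogen N9 and the nitrogen N3. N9 belongs to an imine whose other end is a methylene group. N3 belongs to an isocyanate: it is doubly bonded to C5, and C5 is doubly bonded to its oxygen. N9 and C5 are linked through C6 and N3, three bonds apart. In the step, N9-C5 forms and C6-N9 breaks, so the imine nitrogen passes from C6 to C5. N3-C5 drops to a single bond and C6-N3 rises to a double bond. At the transition state, N3, C5, C6 and N9 form a ring of four atoms. In the product, C5 is a carbonyl carbon bearing N9 and N3, and C6 bears its hydrogen, its hydroxy group and the new double bond to N3. As drawn, C5 and the hydroxy group lie on opposite sides of that double bond. Barriers from the minimum at the reactant end of the path, in electronic energy, in the gas phase, on geometries optimised at B3LYP-D3(BJ)/def2-SVP. This step's barrier reads 29.6 kcal/mol at B3LYP-D3(BJ)/def2-SVP and 29.9 kcal/mol at ωB97M-V/def2-TZVP, a move by +0.3 kcal/mol. In its class, 116 steps computed alike, the same change comes to -1.3 kcal/mol in the median and to between -3.4 kcal/mol and +0.4 kcal/mol in eight of ten: this step lies inside that span. The class's median move, -1.3 kcal/mol, is smaller than the allowance, so it is the allowance that counts; take the barrier at B3LYP-D3(BJ)/def2-SVP of a next step computed alike and add the median of its class; the barrier at ωB97M-V/def2-TZVP should lie within 2.1 kcal/mol of that: of the steps counted, eight of ten or more bear that out. Taken as it is, this step's barrier at B3LYP-D3(BJ)/def2-SVP misses the one at ωB97M-V/def2-TZVP by 0.3 kcal/mol; with the median added the sum reads 28.3 kcal/mol and misses by 1.6 kcal/mol: within the allowance; for this one step adding the median widens the miss. This step belongs to the 116 steps counted.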